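In `[CH2:7]=[NH+:2][CH2-:6].CO/[CH:3]=[CH:9]/C>>CO[C@H:3]1[CH2:6][NH:2][CH2:7][C@@H:9]1C`, the alkene carbons C3 and C9 each carry one hydrogen, C3 with a methoxy group and C9 with a methyl group, and these two groups are drawn trans across the double bond. The step drawn here, read from left to right, is a 1,3-dipolar cycloaddition of an azomethine ylide to an alkene. The ylide `[CH2:7]=[NH+:2][CH2-:6]` is a chain of three heavy atoms: C7, a methylene end, is doubly bonded to N2, which bears one hydrogen and the formal positive charge, and N2 is singly bonded to C6, a methylene end with the formal negative charge. Bonds C7-C9 and C6-C3 form in the same step. C7-N2 drops to a single bond, and C9-C3 drops to a single bond. The product `CO[C@H:3]1[CH2:6][NH:2][CH2:7][C@@H:9]1C` carries no formal charge, and its ring runs C3, C6, N2, C7, C9. At the saddle point the reacting atoms form a ring of five atoms, endo with methyl as the reference group. Every barrier is taken from the separated molecules; the level is B3LYP-D3(BJ)/def2-SVP throughout, and the kind of energy is electronic; a solvent model enters by single points alone, on the geometries optimised in the gas phase. For this step the calculation gives a barrier of 2.1 kcal/mol in the gas phase and of 3.9 kcal/mol in a conductor-like polarizable continuum model of acetonitrile, a shift of +1.8 kcal/mol with the change of medium. Among the steps counted for the class, 168 in all, the shift of the barrier has +2.4 kcal/mol as its median and +1.6 kcal/mol to +3.5 kcal/mol as the span of eight in ten; this step is one of the counted; it lies within that span. For a further step that belongs to this class, the barrier in the conductor-like model of acetonitrile is estimated as the one in the gas phase plus 2.4 kcal/mol; the margin on that is 1.1 kcal/mol, the span's greatest distance from the median; what the margin covers is the shift's spread among the counted steps, not a model's error. On the present step 2.1 kcal/mol plus 2.4 kcal/mol comes out at 4.5 kcal/mol; the barrier computed in the conductor-like model of acetonitrile is 3.9 kcal/mol, and that leaves 0.6 kcal/mol, inside the margin; with nothing added the gap would be 1.8 kcal/mol.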